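Here is the problem as it is set. We are given the step `[H]/[N:7]=[C:9](\O)O[CH:5](C)[CH2:3][CH3:1]>>C[CH:5]1O[C:9]1(O)[NH2:7].[CH2:1]=[CH2:3]`, in which one molecule falls into two. What barrier does it have, and what is its reaction energy? Barriers are counted from the reactant as the data set optimised it on its own; unless something else is named they are given in electronic energy, in the gas phase, at B3LYP-D3/TZVP. The energies are the RGD1 data set's own, at B3LYP-D3/TZVP; the set assigned the saddle point to this reaction with a trained classifier and reports no path followed from it at a DFT level; bond orders and charges are ours, at B3LYP-D3(BJ)/def2-SVP on the data set's geometries.

Let us read the drawing. In the reactant, C5 carries a methyl group, the ester oxygen and the ethyl arm made of C3 and C1, and H1 is one of the hydrogens on C1. The same oxygen holds C9, which also bears a hydroxyl group and a double bond to N7. In the products, C1 and C3 are ethylene, the former H1 stands on N7, and C5, the oxygen and C9 make a three-membered ring. So four bonds are drawn differently: C5-C3 breaks, C1-H1 breaks, N7-H1 forms, and C5-C9 forms. Beside these, C3-C1 rises to a double bond and C9-N7 drops to a single bond. The reacting atoms H1, C1, C3, C5, C9 and N7 form a ring of six atoms at the saddle point.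

What would one say from the structures alone? The forecaster reasoned that cutting an ordinary alkyl carbon-carbon bond should be the heaviest item. It thought that the only help would come from the growing double bond of the ethylene. The forecaster argued that closing a small ring onto C9 should cost extra, and it expected no stabilisation from conjugation anywhere. On the geometry, the forecaster expected the hydrogen to be substantially but incompletely transferred, with the bond from C1 to H1 stretched accordingly. The forecaster thought that the new carbon-carbon bond would still be long, since it should develop after the cleavage.

Now to the height of the step. For this case the calculation gives a barrier of 98.2 kcal/mol in electronic energy at B3LYP-D3/TZVP in the gas phase (above the reactant as the data set optimised it on its own). On that figure, the blind forecast of 72.0 kcal/mol for the barrier in electronic energy at B3LYP-D3/TZVP in the gas phase (above the reactant as the data set optimised it on its own) came out 26.2 kcal/mol too low. For the balance between the two sides the calculation gives a reaction energy of 46.3 kcal/mol in electronic energy at B3LYP-D3/TZVP in the gas phase (between the molecules of the two sides, each as the data set optimised it on its own). For the way back, ethylene adding to the small ring, it gives a 52.0 kcal/mol reverse barrier in electronic energy at B3LYP-D3/TZVP in the gas phase (above the separate products, each as the data set optimised it on its own).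

How does the six-atom ring look at the saddle point? The calculated geometry shows 1.92 Å for C5-C9 and 1.19 Å for N7-H1 and 2.15 Å for C5-C3 and 1.52 Å for C1-H1 at the transition state. For the ring-closing bond, the forecast of 2.05 Å for C5-C9 came out 0.13 Å too long, which counts as a hit. For the hydrogen leaving carbon, the forecast of 1.32 Å for C1-H1 came out 0.20 Å too short.

How far has each bond come? A word on the measure we use: the charges are IAO charges and the bond orders are of Wiberg's kind, in the IAO basis, at B3LYP-D3(BJ)/def2-SVP on the data set's geometries. On the hydrogen transfer, C1-H1 has made 66% of its change in bond order at the transition state, and N7-H1 has made 62% of its change in bond order. On the carbon skeleton, C5-C3 has made 54% of its change in bond order, and C5-C9 has made 39% of its change in bond order. Comparing the hydrogen with the ring closure, C1-H1 is further along than C5-C9 at the transition state. The two bonds whose multiplicity changes show a C3-C1 bond order of 1.43 at the transition state and a C9-N7 bond order of 1.35. Over the whole set, the four forming and breaking bonds have made 55% of their change in bond order on average, and this is a central transition state.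

Where does the charge sit while the hydrogen is between its two partners? The calculation puts -0.45 e on C1 at the transition state, 0.23 e on H1 and -0.50 e on N7.

The answer: a barrier of 98.2 kcal/mol in electronic energy at B3LYP-D3/TZVP in the gas phase (above the reactant as the data set optimised it on its own); a reaction energy of 46.3 kcal/mol in electronic energy at B3LYP-D3/TZVP in the gas phase (between the molecules of the two sides, each as the data set optimised it on its own).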